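What happens to the two adjacent carbonyl carbons when this molecule gives off carbon monoxide, and how high is the barrier of that step?

Start with the groups on the reacting atoms in `C[C:6](C)(C)[C:9](=[O:8])[C:2](=O)NN>>[O+:8]#[C-:9].C[C:6](C)(C)[C:2](=O)NN`: C6 is the quaternary carbon of a tert-butyl group and carries three methyl groups, C9 is a ketone carbon with O8 as its oxygen, and C2 is the neighbouring carbonyl carbon, which also bears the hydrazide nitrogen. In this step, as in every member of its class, a carbon-carbon bond forms, two carbon-carbon bonds break and a carbon-oxygen double bond becomes a triple bond; the members are steps that start from one molecule, all from two public data sets and recomputed here. In the steps of one class the same bonds change and the same ones share an atom; the members have at most 10 non-hydrogen atoms.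

The reactant `C[C:6](C)(C)[C:9](=[O:8])[C:2](=O)NN` is an open-chain keto hydrazide. Among the labelled atoms its carbons run C6, C9, C2 in that order, with C9 in the middle. The ketone carbonyl at C9 stands directly on the carbonyl at C2, and the hydrazide chain ends in a nitrogen with two hydrogens. As drawn, C9 has three neighbours: C6, C2 and O8.

In this step C6-C9 breaks, C9-C2 breaks and C6-C2 forms as a new bond. C9-O8 rises to a triple bond. At the saddle point C6, C9 and C2 form a three-membered ring, with O8 outside it.

Two molecules come out. One is carbon monoxide, `[C-:9]#[O+:8]`, drawn with a positive charge on O8 and a negative charge on C9. The other is the hydrazide `C[C:6](C)(C)[C:2](=O)NN`, whose new bond joins the tert-butyl group directly to the carbonyl carbon: C6 now bears C2 in place of C9, and C2 bears C6 in place of C9.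

In this class one molecule passes through the saddle point; its barriers here are measured from the minimum at the reactant end of the path, at B3LYP-D3(BJ)/def2-SVP, gas phase, on that level's own geometries and harmonic frequencies. Vibrations keep half a quantum each even at absolute zero: the zero-point energy; its change on the way to the saddle point goes into the barrier. This step has an electronic barrier of 77.2 kcal/mol; with zero-point energy it stands at 74.0 kcal/mol: a correction of -3.2 kcal/mol. -3.2 kcal/mol is the median correction over 36 of the class's steps, and -4.1 kcal/mol to -2.7 kcal/mol holds four in five of them; the step told here lies inside that range. With 3.2 kcal/mol taken off, the electronic barrier met the barrier with zero-point energy within 0.9 kcal/mol in at least four of five counted steps; the same serves for a further step of the class. Here: 77.2 kcal/mol less 3.2 kcal/mol leaves 74.0 kcal/mol, against 74.0 kcal/mol computed: 0.0 kcal/mol apart, inside the margin.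

How often such an estimate holds was counted on some computed cases of the class; for further cases it may hold less often.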